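The forecaster saw the structures and was told which bonds change. It saw no energy, no length and no charge from the calculation, and it had only the drawing to reason from. That drawing is `C[N-:2][N+:1]#[C:3]c1ccccc1.CS[C:5]#[C:8]C>>CS[c:5]1[c:3](-c2ccccc2)[n:1][n:2](C)[c:8]1C`.

As drawn, from left to right, this step is a 1,3-dipolar cycloaddition of a nitrile imine to an alkyne.

Partner A is `C[N-:2][N+:1]#[C:3]c1ccccc1`, which bears N1, N2 and C3, and partner B is `C[C:8]#[C:5]SC`, which bears C5 and C8. C3 bears the phenyl ring and N2 bears a methyl group. C5 bears the methylthio group and C8 bears a methyl group. Two bonds form: C3-C5 and N2-C8. The product carries a ring of five atoms.

Which of the two new bonds should run ahead? The forecaster reasoned that sulfur on C5 pushed electron density into the triple bond and polarized it. It concluded that C8 was the electron-rich end and that C5 was the end accepting density. The forecaster thought that C3 carried the larger frontier coefficient and would be the reactive end of the dipole. It judged the methylated nitrogen N2 to be softer (probably mistakenly, since nitrogen is usually harder than carbon) and slower to bond. The forecaster expected a clearly uneven transition state, with C3-C5 the shorter contact and N2-C8 the longer one.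

How far along the path should the transition state stand? Both partners would keep their linear geometry largely intact, and the alkyne should have only begun to bend. The forecaster concluded that the transition state was early in a strongly exothermic ring-forming step.

How high should the barrier be? The forecaster reasoned that the nitrile imine was a reactive dipole and that the alkyne was electronically activated. It inferred a single figure for the barrier above the complex of the two partners.

Now the calculation, and the two contacts at the saddle point. The optimised structure has a C3-C5 distance of 2.41 Å at the transition state. The forecast of 2.15 Å for C3-C5 was 0.26 Å too short. The second contact comes out as an N2-C8 distance of 2.35 Å. The forecast of 2.55 Å for N2-C8 was 0.20 Å too long.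

Where do these two contacts end up? The path closes with a C3-C5 distance of 1.44 Å at the product end of the path and an N2-C8 distance of 1.36 Å. The path runs in one stage, and along the path C3-C5 and N2-C8 change together.

How far has the step come at the saddle point? Bond orders are Wiberg bond orders in the IAO basis and charges are IAO charges, at B3LYP-D3(BJ)/def2-SVP. The two new bonds show C3-C5 with a bond order of 0.20 at the transition state and N2-C8 with a bond order of 0.21. Inside the partners, the same structure has N1-N2 with a bond order of 1.45, C3-N1 with a bond order of 2.07 and C5-C8 with a bond order of 2.49. The two forming bonds have made 16% of their change in bond order on average, and N2-C8 and C3-C5 are about equally far along at the transition state. The blind forecast that the transition state would be early holds: the transition state is early.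

Which way does charge travel between the partners at the saddle point? Partner A has given up 0.08 e of charge at the transition state, and partner B has taken up 0.08 e of charge at the transition state. The frontier orbitals come next. The gap from the HOMO of partner A to the LUMO of partner B at B3LYP-D3(BJ)/def2-SVP, 6.0 eV, is larger than the gap from the HOMO of partner B to the LUMO of partner A at B3LYP-D3(BJ)/def2-SVP, 4.3 eV.

That leaves the energy of the step, and the question of how high the climb is. Barriers are counted from the complex of the two partners; unless something else is named they are given in electronic energy, in the gas phase, at ωB97M-V/def2-TZVP//B3LYP-D3(BJ)/def2-SVP. Across the whole step the calculation has a -108.7 kcal/mol reaction energy in electronic energy between the minima at the two ends of the path at ωB97M-V/def2-TZVP//B3LYP-D3(BJ)/def2-SVP in the gas phase.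

What does a surrounding medium do to the barrier? Going from the gas phase to the SMD (solvation model based on density) continuum model of acetonitrile at B3LYP-D3(BJ)/def2-SVP, in electronic energy, moves the barrier, counted from the complex of the two partners, by 0.2 kcal/mol, which counts as about the same. For the second medium, going from the gas phase to the SMD (solvation model based on density) continuum model of toluene at B3LYP-D3(BJ)/def2-SVP, in electronic energy, moves the barrier, counted from the complex of the two partners, by 0.2 kcal/mol, which counts as about the same.

What remains is the height of the barrier itself, taken across several methods. Keeping the structures of the saddle point and of the minima on both sides as B3LYP-D3(BJ)/def2-SVP gave them, the barrier in electronic energy above the complex of the two partners in the gas phase is 11.0 kcal/mol at B3LYP-D3(BJ)/def2-SVP, 12.7 kcal/mol at B3LYP/6-31G(d), 11.7 kcal/mol at B3LYP-D3(BJ)/def2-TZVP, 13.5 kcal/mol at ωB97X-D/def2-SVP and 12.4 kcal/mol at ωB97M-V/def2-TZVP. The blind forecast of 13.0 kcal/mol for the barrier in electronic energy above the complex of the two partners at ωB97M-V/def2-TZVP//B3LYP-D3(BJ)/def2-SVP in the gas phase was 0.6 kcal/mol too high, which counts as a hit.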